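`CC(C)C[C@@:4]1(C)[CH:7]=[CH:9][CH2:1][S:5]1(=O)=O>>CC(C)C/[C:4](C)=[CH:7]/[CH:9]=[CH2:1].O=[S:5]=O`

`CCC(=O)[C@:4]1(C)[CH:7]=[CH:9][CH2:1][S:5]1(=O)=O>>CCC(=O)/[C:4](C)=[CH:7]/[CH:9]=[CH2:1].O=[S:5]=O`

As drawn, from left to right, either reaction is a cheletropic loss of sulfur dioxide from a 3-sulfolene to a diene.

The isobutyl member and the propanoyl member share one ring of five atoms: four carbons and one sulfur, with two oxygens on the sulfur. S5 is bonded to C4 and to C1, C1 is a methylene carbon, C7 is bonded to C4, and C7-C9 is the double bond of the ring. C4 bears no hydrogen; it carries a methyl group in both members and the one group that differs. In both reactions C4-S5 and C1-S5 break, and the sulfur leaves with its two oxygens as sulfur dioxide. C4-C7 rises to a double bond, C9-C1 rises to a double bond, and C7-C9 drops to a single bond. The carbons C4, C7, C9 and C1 remain one open chain, the backbone of the diene. The group that differs stands directly on C4, an atom with a breaking bond. The isobutyl member has an isobutyl group there, joined through a methylene carbon; the propanoyl member has a propanoyl group, joined through its carbonyl carbon. Each group stays on C4 in the diene, and the propanoyl member's diene is a ketone.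

The barriers are given in electronic energy, in the gas phase; two barriers that lie 1.0 kcal/mol or less apart count as too close to call; a barrier means, for both members, the height above the reactant at its lowest located minimum; no structure is optimised anew for either level: the geometries are those of B3LYP-D3(BJ)/def2-SVP.

The barriers at M06-2X/def2-TZVP are 34.0 kcal/mol for the isobutyl member and 31.3 kcal/mol for the propanoyl member: the propanoyl member has the lower barrier, by 2.7 kcal/mol.

At ωB97M-V/def2-TZVP, the isobutyl member has a barrier of 36.0 kcal/mol and the propanoyl member one of 33.7 kcal/mol; between the two lies a gap of 2.3 kcal/mol, the propanoyl member being the lower.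

With the change of level the isobutyl member's barrier moves by +2.0 kcal/mol and the propanoyl member's by +2.4 kcal/mol; the gap, the propanoyl member's barrier less the isobutyl member's, goes from -2.7 kcal/mol to -2.3 kcal/mol: a move of 0.4 kcal/mol.

For the 397 pairs counted in this class, which 293 reactions make up, the same change of level moves a barrier by 2.1 kcal/mol in the median and a pair's gap by 0.2 kcal/mol, sizes without sign; eight of ten gaps move by 0.4 kcal/mol or less; counted over the 240 pairs whose gap is called at M06-2X/def2-TZVP: the same order at ωB97M-V/def2-TZVP in 227, the other order in none, too close to call in 13; the count takes in this pair too.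

If a further pair of this class is in question, the estimate of the gap at ωB97M-V/def2-TZVP is the gap at M06-2X/def2-TZVP, to within 0.4 kcal/mol in eight cases of ten; against a gap's 0.2 kcal/mol, a barrier's own median move is 2.1 kcal/mol: twice as much or more; the 0.4 kcal/mol comes from the spread of the gaps' moves and says nothing of the error of either level.

Here the gap moves by 0.4 kcal/mol, which is within the allowance of 0.4 kcal/mol; the pair's order holds: the propanoyl member has the lower barrier at M06-2X/def2-TZVP and at ωB97M-V/def2-TZVP.

How often such an estimate holds was counted on some computed cases of the class; for further cases it may hold less often.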